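Start with what is drawn, and accept nothing beyond it: `NC(C/[CH:5]=[CH:4]\[OH:7])[N:1]=[CH2:2]>>NC1C[CH:5]([CH:4]=[O:7])[CH2:2][NH:1]1`. On the reactant side there is an open chain. At one end stands an imine, the nitrogen N1 doubly bonded to the terminal methylene carbon C2. N1 hangs on a carbon that also bears an amino group, and from that carbon a methylene link runs to C5. C5 is doubly bonded to C4, and C4 carries the hydroxyl oxygen O7 with its hydrogen H7: an enol. On the product side a ring of five atoms is drawn, a formyl group stands on C5, and the former H7 sits on N1. So C5-C2 forms, N1-H7 forms, and O7-H7 breaks. C4-C5 drops to a single bond, C4-O7 rises to a double bond, and C2-N1 drops to a single bond. At the transition state the reacting atoms form a ring of six atoms.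

The drawing says which bonds change; it is silent on how far each has come at the saddle point. What has to be known is the order of every changing bond at three places.

Reactant end of the path, transition state, product end: in that order, the Wiberg orders (IAO basis, at B3LYP-D3(BJ)/def2-SVP) of the bonds that change: C5-C2 0.00, 0.18, 0.93; N1-H7 0.11, 0.54, 0.91; O7-H7 0.76, 0.34, 0.00; C4-C5 1.81, 1.54, 1.00; C4-O7 1.11, 1.32, 1.89; C2-N1 1.97, 1.64, 1.04.

Three of these bonds form or break: the carbon-carbon link that closes the ring, and the two bonds to the travelling hydrogen, one at the enol oxygen, one at the imine nitrogen. Which of the three has gone furthest, and which has the longest way left? By the computed orders, of the bonds that form or break, O7-H7, which breaks, has come furthest at the transition state, 55% of its change in bond order, and C5-C2, which forms, least, 19%.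

A bond order is a still picture. Which atoms are actually in motion along the reaction coordinate at the top? The vibrational analysis speaks to that: the transition state has a single imaginary frequency of 996i cm-1; of the stretching of the three forming and breaking bonds in that mode O7-H7 makes up the largest share, 60%.

A hydrogen passes from oxygen to nitrogen while the enol carbon further from the oxygen meets an imine carbon. Does charge separate on the way up? That calls for the charge on each labelled atom at the same three places.

The IAO charges on the named atoms, at B3LYP-D3(BJ)/def2-SVP, in e, each at the reactant end of the path, at the transition state and at the product end: C5 -0.26, -0.26, -0.17; C4 0.08, 0.13, 0.26; O7 -0.48, -0.52, -0.40; H7 0.33, 0.28, 0.23; N1 -0.27, -0.25, -0.43; C2 -0.09, -0.09, -0.13.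

How large is the change up to the saddle point? In the calculation, no labelled atom's charge moves by as much as 0.10 e on the way to the transition state. And where along the path does the redistribution lie? Here most of the shift in charge on the named atoms comes after the transition state.

One question is left: how high is the climb? The calculation gives a barrier of 21.1 kcal/mol in electronic energy above the minimum at the reactant end of the path at ωB97M-V/def2-TZVP//B3LYP-D3(BJ)/def2-SVP in the gas phase.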